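Note to self, groups first. In `COc1ccc([N:1]2[CH2:9][C:6]2(C#N)C#N)cc1>>COc1ccc([N+:1](=[CH2:9])[C-:6](C#N)C#N)cc1`, N1 carries an aryl ring with a methoxy group para to the nitrogen, C6 carries two cyano groups, and C9 is a methylene carbon with two hydrogens. As drawn, from left to right, this step is a ring opening of an aziridine to an azomethine ylide.

The aziridine ring is three-membered: one nitrogen and two carbons. In it, N1 is bonded to C6 and to C9, and C6 is bonded to C9. Counting what each atom holds in the reactant: N1 has three single bonds, to the aryl carbon, to C6 and to C9, and no formal charge. C6 has four single bonds, to N1, to C9 and to the two cyano carbons. C9 also has four, to N1, to C6 and to its two hydrogens. The molecule is neutral and no atom in it bears a formal charge.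

Now the change. C6-C9 breaks, the one bond lost between the two sides. No new bond joins two atoms that were unconnected, and no hydrogen moves. N1-C9 rises to a double bond. The link between the nitrogen and C6 stays a single bond as drawn. The methoxy group, the aryl ring and the cyano groups are unchanged as drawn.

New in the product `[CH2:9]=[N+:1](c1ccc(OC)cc1)[C-:6](C#N)C#N`: an open chain in place of the ring, with C9 a methylene end double-bonded to N1, a formal positive charge on N1, and a formal negative charge on C6, which still holds its two cyano groups. The two charges cancel, and the product is an isomer of the reactant.

On geometries from B3LYP-D3(BJ)/def2-SVP throughout: electronic energies in the gas phase, with barriers from the reactant at its lowest located minimum. At B3LYP-D3(BJ)/def2-SVP this step's barrier is 23.8 kcal/mol, at ωB97M-V/def2-TZVP 31.7 kcal/mol: a move by +7.9 kcal/mol. The class's own record, 57 steps computed alike: a median move of +8.1 kcal/mol, eight of ten from +7.3 kcal/mol to +8.3 kcal/mol: this step lies inside that span. A next step of this class computed alike: its barrier at B3LYP-D3(BJ)/def2-SVP plus the class's median, give or take 0.8 kcal/mol, is what to expect at ωB97M-V/def2-TZVP: it held in eight of ten or more of these steps. On this step itself 23.8 kcal/mol with the median added gives 31.9 kcal/mol, 0.2 kcal/mol from the 31.7 kcal/mol at ωB97M-V/def2-TZVP: within that allowance.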